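Student: What exactly changes between the atoms in `C[Se@@:6](=[O:9])[CH2:8][CH:5](C1CC1)C1CC1>>C[Se:6][OH:9].C1CC1[C:5](C1CC1)=[CH2:8]`?

Tutor: Begin with the groups. In `C[Se@@:6](=[O:9])[CH2:8][CH:5](C1CC1)C1CC1`, Se6 carries a methyl group, a double bond to O9 and the methylene carbon C8, and it is drawn with a defined configuration. Next to C8 stands C5, which bears H5 and two cyclopropyl groups. The step drawn here, read from left to right, is a selenoxide syn elimination. The hydrogen H5 passes from C5 to O9: the bond H5-C5 breaks and the new bond H5-O9 forms. The bond C8-Se6 breaks too, and this splits the molecule in two. C5-C8 rises to a double bond, and Se6-O9 drops to a single bond. One product is `C[Se:6][OH:9]`, in which Se6 has two bonded neighbours, the methyl carbon and O9, and O9 carries the former H5. The other is `[CH2:8]=[C:5](C1CC1)C1CC1`, an alkene with C8 as its methylene end and C5, bearing the two cyclopropyl groups, as its other end.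

The zero of every barrier is the reactant at its lowest located minimum; every barrier here is an electronic energy at B3LYP-D3(BJ)/def2-SVP; nothing was optimised in a solvent model: the gas-phase geometries are kept, and the energy in such a model is computed on them as they are. This step's barrier is 22.5 kcal/mol in a conductor-like polarizable continuum model of acetonitrile and 22.2 kcal/mol in the SMD (solvation model based on density) continuum model of acetonitrile; the shift with the change of model is -0.3 kcal/mol. Taking the 148 counted steps of the class together, eight of ten shifts lie from -0.7 kcal/mol to -0.1 kcal/mol, around a median of -0.4 kcal/mol; this step is not one of the counted; it lies within that span. When a further step of the class is taken up, the estimate of the barrier in the SMD model of acetonitrile is the value in the conductor-like model of acetonitrile less 0.4 kcal/mol; that estimate has a margin of 0.3 kcal/mol, the farthest that the span runs from its median; the margin takes up the spread of the shift: how near a continuum model comes to a real solvent is another matter; with 0.3 kcal/mol of margin on 0.4 kcal/mol, eight cases of ten share the sign of the shift, while its size runs from -0.7 kcal/mol to -0.1 kcal/mol: which way is settled, how far is not. Carried out on this step, the rule gives 22.5 kcal/mol less 0.4 kcal/mol, that is 22.1 kcal/mol, beside 22.2 kcal/mol computed in the SMD model of acetonitrile, so that 0.1 kcal/mol lies between the two, inside the margin; with nothing taken off the gap would be 0.3 kcal/mol. On the same geometries the more reliable ωB97M-V/def2-TZVP puts this step's gas-phase barrier 8.7 kcal/mol higher than B3LYP-D3(BJ)/def2-SVP does.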